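The bonds that have to be made and broken are named by the atom labels of `O/[CH:4]=[N:9]\C[CH2:2][OH:7]>>O[CH:4]([N:9]1C[CH2:2]1)[OH:7]`. A carbon-nitrogen bond forms, a carbon-oxygen bond forms, a carbon-oxygen bond breaks and a carbon-nitrogen double bond becomes a single bond: this pattern the step shares with the other members of its class, steps that start from one molecule, all from a public data set, all recomputed alike. The class takes in which changing bonds share an atom and leaves out all else in a structure; in size the members go up to 9 non-hydrogen atoms. The reactant is a single open chain of six non-hydrogen atoms. At one end a hydroxyl group stands on C4, which also carries one hydrogen and is joined by a double bond to N9. N9 bears no hydrogen; its other bond leads to an unlabelled methylene carbon, and that carbon is bonded to C2, also a methylene carbon. C2 carries O7 as the hydroxyl group at the other end of the chain. In the step, C2-O7 breaks, C4-O7 forms, C2-N9 forms, and C4-N9 drops to a single bond. At the saddle point the reacting atoms C2, N9, C4 and O7 form a ring of four atoms. The product `O[CH:4]([OH:7])[N:9]1C[CH2:2]1` contains a new three-membered ring of N9, C2 and the unlabelled methylene carbon, and C4 now bears two hydroxyl groups, one hydrogen and N9. On geometries from B3LYP-D3(BJ)/def2-SVP throughout: electronic energies in the gas phase, with barriers from the minimum at the reactant end of the path. 85.7 kcal/mol at B3LYP/def2-SVP, 85.1 kcal/mol at B3LYP-D3(BJ)/def2-SVP: this step's barrier moves by -0.6 kcal/mol between the two. In its class, 74 steps computed alike, the same change comes to -0.4 kcal/mol in the median and to between -1.6 kcal/mol and +0.2 kcal/mol in eight of ten: this step lies inside that span. In the median the class hardly moves, by -0.4 kcal/mol: what matters is the allowance; for a next step of this class computed alike, add the class's median to its barrier at B3LYP/def2-SVP and allow 1.2 kcal/mol either way for the barrier at B3LYP-D3(BJ)/def2-SVP: it held in eight of ten or more of these steps. This step's own barriers, 85.7 kcal/mol at B3LYP/def2-SVP and 85.1 kcal/mol at B3LYP-D3(BJ)/def2-SVP, differ by 0.6 kcal/mol; the sum with the median, 85.3 kcal/mol, is 0.2 kcal/mol off, within the allowance. This step is itself among the 74 steps counted.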